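The methyl member: `C[c:2]1[n:7][n:4][cH:11][n:3][n:1]1.C[CH:8]=[CH2:10]>>C[C@:2]12[N:7]=[N:4][C@H:11]([N:3]=[N:1]1)[CH2:10][C@@H:8]2C`. The methoxycarbonyl member: `C[c:2]1[n:7][n:4][cH:11][n:3][n:1]1.COC(=O)[CH:8]=[CH2:10]>>COC(=O)[C@@H:8]1[C@:2]2(C)[N:7]=[N:4][C@@H:11]([N:3]=[N:1]2)[CH2:10]1`. Taken from left to right as drawn, each of the two reactions is a Diels-Alder reaction of an azine with an alkene or allene.

One group distinguishes the two reactions: C8 bears a methyl group in the methyl member and a methoxycarbonyl group in the methoxycarbonyl member. On the left-hand side of each stand two molecules. One is a six-membered ring of four nitrogen atoms and two carbon atoms, running C2, N7, N4, C11, N3, N1, with a methyl group on C2 and a hydrogen on C11. The other is an alkene, whose double bond C8-C10 has the varied group at C8 and a methylene end at C10. The right-hand side of each is one bicyclic molecule, in which C2 and C11 are linked by three bridges of two atoms each: N7 and N4, N1 and N3, C8 and C10. Two bonds form, C2-C8 and C11-C10. C8-C10 drops to a single bond, as do C2-N1, C2-N7, N3-C11 and N4-C11, while N1-N3 and N7-N4 rise to double bonds. The varied group stands directly on a reacting atom on both sides: at the left on the alkene carbon C8, and at the right on the same atom, now bonded to C2.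

The four reaction energies are electronic energies, computed at B3LYP-D3(BJ)/def2-SVP; lower means more negative or less positive, and a lower member is named only where the two differ by more than 1.0 kcal/mol; both reaction energies are defined alike: the difference between the separate, relaxed molecules of the two sides, with the left-hand side subtracted; structures are not part of the comparison: reactants and products are the gas-phase ones in both media. The reaction energies in the gas phase are -22.6 kcal/mol (the methyl member) and -21.0 kcal/mol (the methoxycarbonyl member); the two differ by 1.6 kcal/mol, with the methyl member the lower. Taken in a conductor-like polarizable continuum model of toluene, the reaction energy is -22.3 kcal/mol in the methyl member's case and -20.3 kcal/mol in the methoxycarbonyl member's: a difference of 2.0 kcal/mol, and the methyl member lies lower. The difference, the methoxycarbonyl member's reaction energy less the methyl member's, is itself a reaction energy: that of a formal exchange, the methoxycarbonyl member's reaction run forwards and the methyl member's run backwards. The methyl member's reaction energy shifts by +0.3 kcal/mol between the gas phase and the conductor-like model of toluene; the methoxycarbonyl member's shifts by +0.7 kcal/mol; that takes the difference from +1.6 kcal/mol to +2.0 kcal/mol: a change of 0.4 kcal/mol. From 277 reactions of this class 319 pairs were formed and counted: the median sizes are 0.9 kcal/mol for the shift of a reaction energy and 0.4 kcal/mol for the change of a difference; in eight pairs out of ten the change stays at 0.7 kcal/mol or less; 233 pairs can be ranked in the gas phase, and in the conductor-like model of toluene the ranking is unchanged in 217, reversed in none and lost, as too close, in 16; this pair is one of the pairs counted for the class. In the case of one more pair from this class, the difference in the gas phase is kept as the estimate in the conductor-like model of toluene, with 0.7 kcal/mol either way covering eight cases out of ten; in 217 of the 233 ranked pairs the lower member stays the same; one reaction energy alone shifts by 0.9 kcal/mol in the median, at least double the 0.4 kcal/mol of a difference; agreement between the two settings is counted; the accuracy of the continuum model is a separate matter. For this pair the rule is off by 0.4 kcal/mol, a miss within the 0.7 kcal/mol that covers eight pairs in ten; the methyl member stays the lower member, in the gas phase and in the conductor-like model of toluene.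

How often such an estimate holds was counted on some computed cases of the class; for further cases it may hold less often.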